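Three groups stand next to the reacting atoms in `C[N+:7](=[CH2:9])[N-:2]C(=O)C(F)(F)F.N#CC[C:8]#[CH:6]>>C[N:7]1[CH2:9][CH:6]=[C:8](CC#N)[N:2]1C(=O)C(F)(F)F`: a trifluoroacetyl group on N2, a methyl group on N7 and a cyanomethyl group on C8. The step drawn here, read from left to right, is a 1,3-dipolar cycloaddition of an azomethine imine to an alkyne. The azomethine imine `C[N+:7](=[CH2:9])[N-:2]C(=O)C(F)(F)F` has a chain of three reacting atoms, C9, N7 and N2. C9 is a methylene end, joined to N7 by a double bond; N7 bears a formal positive charge, and N2 bears a formal negative charge. The carbonyl carbon of the acyl group stands directly on N2, and the trifluoromethyl group stands on that carbonyl carbon. The alkyne `N#CC[C:8]#[CH:6]` is terminal: C6 carries one hydrogen, and a triple bond joins it to C8. A single methylene carbon separates C8 from the cyano group. Two bonds form: C9-C6 joins the methylene end of the azomethine imine to the terminal alkyne carbon, and N2-C8 joins the negatively charged nitrogen to the alkyne carbon that bears the cyanomethyl group. C9-N7 drops to a single bond, and C6-C8 drops to a double bond. The formal charges on N7 and N2 are absent from the product `C[N:7]1[CH2:9][CH:6]=[C:8](CC#N)[N:2]1C(=O)C(F)(F)F`, in which N7, C9, C6, C8 and N2 make up a five-membered ring. Barriers are told in electronic energy, at B3LYP-D3(BJ)/def2-SVP; barriers are heights above the separated molecules; nothing was optimised in a solvent model: the gas-phase geometries are kept, and the energy in such a model is computed on them as they are. This step has a barrier of 6.3 kcal/mol in the gas phase and one of 10.3 kcal/mol in a conductor-like polarizable continuum model of acetonitrile; the shift with the change of medium is +4.0 kcal/mol. In the class as counted, 187 steps, the median shift of the barrier is +3.1 kcal/mol; eight of ten lie between +1.7 kcal/mol and +5.7 kcal/mol; this step is one of the counted; it lies within that span. Turning to a further step of this class, its barrier in the gas phase plus 3.1 kcal/mol stands for the one in the conductor-like model of acetonitrile, the margin being 2.6 kcal/mol (so far does the span reach from its median); the margin takes up the spread of the shift: how near a continuum model comes to a real solvent is another matter; with 2.6 kcal/mol of margin on 3.1 kcal/mol, eight cases of ten share the sign of the shift, while its size runs from +1.7 kcal/mol to +5.7 kcal/mol. Worked through for this step, 6.3 kcal/mol plus 3.1 kcal/mol equals 9.4 kcal/mol; computed in the conductor-like model of acetonitrile, the barrier is 10.3 kcal/mol; the gap, 0.9 kcal/mol, lies inside the margin; without the 3.1 kcal/mol of the rule the gap is 4.0 kcal/mol.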